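`C/[N:4]=[N+:6](/C)[O-:3].C[CH:2]=[CH2:8]`

The ring to keep in mind: at the transition state the reacting atoms N4, N6, O3, C2 and C8 form a ring of five atoms, and the saddle point is exo. Where do those atoms come from? `C/[N:4]=[N+:6](/C)[O-:3]` brings three of them: O3 sits on N6, N6 is double-bonded to N4, and each nitrogen carries a methyl group. N6 has the formal positive charge and O3 the negative one. `[CH2:8]=[CH:2]C` brings the other two: C2, which bears the methyl group, and the methylene end C8. N4-C8 and O3-C2 are the two new bonds. N4-N6 drops to a single bond, and so does C8-C2.

The saddle point and the minima on both sides were optimised at B3LYP-D3(BJ)/def2-SVP. The other two levels, B3LYP/6-31G(d) and ωB97X-D/def2-SVP, are single points on those structures. Open questions for later me: how high is the barrier at each of the three levels, what is the reaction energy at each, and how far does each single point sit from the geometry's own level?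

Barriers are counted from the separated molecules; unless something else is named they are given in electronic energy, in the gas phase, at B3LYP-D3(BJ)/def2-SVP. The calculation gives a barrier of 22.1 kcal/mol in electronic energy above the separated molecules at B3LYP-D3(BJ)/def2-SVP in the gas phase. The next single point yields a barrier of 28.5 kcal/mol in electronic energy above the separated molecules at B3LYP/6-31G(d)//B3LYP-D3(BJ)/def2-SVP in the gas phase. The last one returns a barrier of 25.4 kcal/mol in electronic energy above the separated molecules at ωB97X-D/def2-SVP//B3LYP-D3(BJ)/def2-SVP in the gas phase.

Now the far end of the step, where `C[C@@H]1CN(C)N(C)O1` stands against the two reactants. Here the optimised structures come with a reaction energy in electronic energy between the separate, relaxed molecules of the two sides at B3LYP-D3(BJ)/def2-SVP in the gas phase that comes to -14.4 kcal/mol. Next on the same structures comes a reaction energy in electronic energy between the separate, relaxed molecules of the two sides at B3LYP/6-31G(d)//B3LYP-D3(BJ)/def2-SVP in the gas phase that comes to -10.0 kcal/mol. The remaining entry is a reaction energy in electronic energy between the separate, relaxed molecules of the two sides at ωB97X-D/def2-SVP//B3LYP-D3(BJ)/def2-SVP in the gas phase that comes to -19.8 kcal/mol.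

Back to the saddle point for the shifts, taken in the same order. Set against B3LYP-D3(BJ)/def2-SVP, B3LYP/6-31G(d)//B3LYP-D3(BJ)/def2-SVP raises the barrier, counted from the separated molecules, by 6.3 kcal/mol, both in electronic energy in the gas phase. For the remaining level, set against B3LYP-D3(BJ)/def2-SVP, ωB97X-D/def2-SVP//B3LYP-D3(BJ)/def2-SVP raises the barrier, counted from the separated molecules, by 3.3 kcal/mol, both in electronic energy in the gas phase.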